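Notes on this pair. The cyclopentyl member: `C[C:8]#[CH:5].C1CCC([S:9][OH:2])C1>>C/[CH:8]=[CH:5]/[S@:9](C1CCCC1)=[O:2]`. The 4-(methoxycarbonyl)phenyl member: `C[C:8]#[CH:5].COC(=O)c1ccc([S:9][OH:2])cc1>>COC(=O)c1ccc([S@@:9](/[CH:5]=[CH:8]/C)=[O:2])cc1`. Read from left to right, both reactions drawn here are of one class: each is a syn addition of a sulfenic acid to an alkyne over five centres, giving the vinyl sulfoxide.

Same in both: the alkyne, propyne, `[CH:5]#[C:8]C`, with C5 as its terminal carbon and C8 as the inner carbon carrying the methyl group. The reacting end of the acid is the same too: S9 carries O2, and O2 carries H2. Two bonds form, C8-H2 and C5-S9, and one breaks, O2-H2. H2 leaves oxygen and ends up on C8, while S9 joins the terminal carbon C5. C8-C5 is drawn as a triple bond in propyne and as a double bond in the product. The sulfur-oxygen bond stays in place, drawn single in the acid and double in the product.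

What differs is the group on S9, and S9 is an atom of a forming bond, C5-S9, so the change sits right on a reacting atom. In the cyclopentyl member that group is a saturated ring bound through one of its carbons. In the 4-(methoxycarbonyl)phenyl member it is a benzene ring bound to S9 through one ring carbon, with a methyl ester group on the ring position opposite that carbon; the ester group itself lies further off from the reacting atoms.

The products are the vinyl sulfoxides `C/[CH:8]=[CH:5]/[S@@:9](=[O:2])C1CCCC1` and `C/[CH:8]=[CH:5]/[S@@:9](=[O:2])c1ccc(C(=O)OC)cc1`. In each, S9 carries O2, its group and C5, and C5 is double-bonded to C8, which carries the former H2 and the methyl group. As drawn, H2 and S9 stand on the same side of that double bond.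

Every barrier below is an electronic energy in the gas phase; the energies at both levels rest on the geometries optimised at B3LYP-D3(BJ)/def2-SVP; a barrier means, for both members, the height above the separated molecules; a gap is called only where it is larger than 1.0 kcal/mol. At B3LYP/def2-SVP, the cyclopentyl member has a barrier of 16.4 kcal/mol and the 4-(methoxycarbonyl)phenyl member one of 17.7 kcal/mol: the cyclopentyl member has the lower barrier, by 1.3 kcal/mol. At B3LYP-D3(BJ)/def2-SVP the barrier is 11.1 kcal/mol for the cyclopentyl member and 12.0 kcal/mol for the 4-(methoxycarbonyl)phenyl member; the gap, 0.9 kcal/mol, is too close to call. The change from B3LYP/def2-SVP to B3LYP-D3(BJ)/def2-SVP moves the cyclopentyl member's barrier by -5.3 kcal/mol and the 4-(methoxycarbonyl)phenyl member's by -5.7 kcal/mol: the gap (the 4-(methoxycarbonyl)phenyl member's barrier less the cyclopentyl member's) goes from +1.3 kcal/mol to +0.9 kcal/mol and so moves by 0.4 kcal/mol. Taking the counted pairs of the class together, 212 pairs of 169 reactions, the same change of level moves a barrier by 6.9 kcal/mol in the median and a pair's gap by 0.5 kcal/mol, sizes without sign; eight of ten gaps move by 1.2 kcal/mol or less; among the 98 pairs with a called gap at B3LYP/def2-SVP the order is the same at B3LYP-D3(BJ)/def2-SVP for 79, the other way round for none and too close to call for 19; this pair is one of those counted. If a further pair of this class is in question, the gap at B3LYP/def2-SVP carries over to B3LYP-D3(BJ)/def2-SVP as it is, within 1.2 kcal/mol in eight cases of ten; a barrier by itself moves by 6.9 kcal/mol in the median, at least twice as far as a gap (0.5 kcal/mol); none of these numbers says how accurate either level is. The gap of this pair moves by 0.4 kcal/mol, which lies within the 1.2 kcal/mol that covers eight cases of ten; the cyclopentyl member has the lower barrier at B3LYP/def2-SVP; at B3LYP-D3(BJ)/def2-SVP the two are too close to call.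

How often such an estimate holds was counted on some computed cases of the class; for further cases it may hold less often.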